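A: Begin with what the forecaster could see: the reactant `C[NH:1][CH:9](C)[NH:7][OH:3]`, the product `C[NH:1][NH:7][CH:9](C)[OH:3]`, and the four bonds that change. It saw no number of the calculation.

B: Read me the structures, then.

A: In the reactant C9 is bonded to N1 and to N7, and N7 bears the hydroxyl oxygen O3. In the product N1 is bonded to N7, and O3 is bonded to C9. N7-N1 forms and C9-O3 forms. C9-N1 breaks and N7-O3 breaks. C9 and N7 are bonded in both pictures, and the reacting atoms make a ring of four at the saddle point.

B: What did the forecaster make of that ring?

A: The forecaster pictured two groups changing places on neighbouring atoms within a four-centre arrangement. It reasoned that reorganising four sigma bonds of a saturated molecule at once should be costly.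

B: Did it see anything that would ease the cost?

A: The forecaster thought the nitrogen-oxygen bond weak, so that it should loosen easily. It reasoned that the lone pair on N1 could begin to bond to N7 while N1 was still partly attached to C9. Weighing these, the forecaster expected a high barrier somewhat eased by that help.

B: And the geometry?

A: The forecaster argued that a strong and a weak bond would be traded for a weak and a strong one, so that the two sides should differ little in energy. It expected a central transition state. It guessed both breaking bonds stretched, with N7-O3 expected to be the shorter of the two.

B: Now the calculation. Whose numbers are these?

A: That comes before any of them.

The energies are electronic energies at B3LYP-D3/TZVP in the gas phase, each side as the set optimised it: the energies and the saddle point come from the RGD1 data set, which assigned the saddle point to this reaction with a trained classifier and reports no path followed from it at a DFT level. Ours are the bond orders (Wiberg, IAO basis) and the IAO charges, at B3LYP-D3(BJ)/def2-SVP on the set's geometries.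

B: Which distances does the four-membered ring have?

A: The saddle point shows N7-N1 at 1.66 Å and C9-O3 at 2.19 Å and C9-N1 at 1.67 Å and N7-O3 at 2.24 Å at the transition state.

B: And the bond orders of the two breaking bonds?

A: On those two: the bond order of C9-N1 at the transition state, 0.64, is larger than that of N7-O3, 0.21. For the forming pair, the bond order of N7-N1 at the transition state, 0.71, is larger than that of C9-O3, 0.20.

B: How far has each bond come?

A: On the bonds at N7: N7-O3 stands at 82% of its change in bond order at the transition state, and N7-N1 stands at 71% of its change in bond order. On the bonds at C9: C9-N1 stands at 37% of its change in bond order, and C9-O3 stands at 19% of its change in bond order.

B: What of the average?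

A: Over the ring, the four forming and breaking bonds have made 52% of their change in bond order on average. The calculation also gives a synchronicity of 0.69 at the transition state.

B: Where does the charge sit?

A: The calculation puts -0.88 e on O3 at the transition state and 0.20 e on C9.

B: Then the energies.

A: The calculation gives a barrier above the reactant that comes to 69.2 kcal/mol. Between the two sides it gives a reaction energy of -14.2 kcal/mol. At this level the calculation puts the two sides further apart in energy than forecast, with the product lower. For the back reaction it gives a reverse barrier above the product that comes to 83.4 kcal/mol.

B: Take the verdicts one at a time. The height?

A: On the barrier: the blind forecast of 48.0 kcal/mol for the barrier was 21.2 kcal/mol too low.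

B: The position of the transition state?

A: On that: the blind forecast that the transition state would be central holds: the transition state is central.

B: And the two breaking bonds?

A: On C9-N1: the blind forecast of 2.05 Å for C9-N1 at the transition state was 0.38 Å too long. On N7-O3: the forecast of 1.90 Å for N7-O3 was 0.34 Å too short.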